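`COC[C:1]([N-:9][N+:7]#[C:4]C)=[C:10](C)[CH3:8]`

H8-C4 forms and H8-C8 breaks: those are the two bonds to make and break in `COC[C:1]([N-:9][N+:7]#[C:4]C)=[C:10](C)[CH3:8]>>COC/[C:1](=[N:9]/[N:7]=[CH:4]/C)[C:10](C)=[CH2:8]`. The step drawn here, read from left to right, is a [1,6] shift of hydrogen from a methyl group, cis to the dipole on the far carbon of the vinyl group, to the nitrile carbon of an N-vinyl nitrile imine, giving an azine. This shift is one of two rival steps of this nitrile imine, and this calculation does not show it to beat the other, ring closure to a 4H-pyrazole.

The left side is the nitrile imine, an overall neutral molecule that carries formal charges: a positive one on N7 and a negative one on N9. C4 bears a methyl group and is triply bonded to N7, and N9 is joined to C1. C1 carries a methoxymethyl group and is double-bonded to C10. C10 bears two methyl groups, and the carbon of one of them is C8, which holds H8. The right side is the azine, an isomer of the reactant with no formal charges. H8 passes from C8 to C4. C4 then bears one hydrogen, the former H8, beside its methyl group, and its bond to N7 is drawn double in place of triple. C8 becomes a methylene end with two hydrogens. C8-C10 rises to a double bond. C1-N9 rises to a double bond. C10-C1 drops to a single bond. N9 and N7 each end up as the nitrogen of a carbon-nitrogen double bond.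

The geometries come from B3LYP-D3(BJ)/def2-SVP and stay the same at both levels; a reaction energy is the difference between the reactant and the product, each at its lowest located minimum; the energies are electronic, in the gas phase. For this step the calculation gives a reaction energy of -19.0 kcal/mol at B3LYP-D3(BJ)/def2-SVP and of -25.5 kcal/mol at ωB97M-V/def2-TZVP; that is a shift of -6.5 kcal/mol. Within the class, over 99 counted steps, the shift has a median of -7.2 kcal/mol, eight of ten from -8.6 kcal/mol to -5.9 kcal/mol; this step, one of those counted, lies inside that span. With a further step of this class in hand, the reaction energy at ωB97M-V/def2-TZVP is estimated as the one at B3LYP-D3(BJ)/def2-SVP less 7.2 kcal/mol, allowing 1.4 kcal/mol (how far that span reaches from its median); that margin is on the change of level alone. Worked on this step, -19.0 kcal/mol less 7.2 kcal/mol makes -26.2 kcal/mol; at ωB97M-V/def2-TZVP the calculation gives -25.5 kcal/mol, a gap of 0.7 kcal/mol, inside the margin; the rule aside, 6.5 kcal/mol separates the value at B3LYP-D3(BJ)/def2-SVP from the value at ωB97M-V/def2-TZVP.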